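What can be read off the drawn molecules before anything is worked out? One molecule is `c1ccc(S/[CH:4]=[CH:6]/[CH:7]=[CH2:1])cc1`: a chain of four carbons, C1, C7, C6 and C4, with a bare methylene end at C1 and a phenylthio group on C4. The other is `C[C:5]#[C:3]C#N`: a triple bond between C3 and C5, with a cyano group on C3 and a methyl group on C5. The chain has two ends and the triple bond has two carbons, so the ends can be joined up in two ways, and that has to be settled before anything else.

On the ortho path, C1-C5 and C4-C3 form. This gives `C[C:5]1=[C:3](C#N)[C@H:4](Sc2ccccc2)[CH:6]=[CH:7][CH2:1]1`, with the sulfur-bearing carbon next to the cyano-bearing carbon. On the meta path, C1-C3 and C4-C5 form. This gives `C[C:5]1=[C:3](C#N)[CH2:1][CH:7]=[CH:6][C@H:4]1Sc1ccccc1`, with the sulfur-bearing carbon next to the methyl-bearing carbon. Each product holds a six-membered ring, and in each C7-C6 rises to a double bond while C1-C7 and C6-C4 drop to single bonds and the C3-C5 triple bond drops to a double bond. The drawings therefore share one set of changes in the chain and differ only in the pairing of the ends.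

What would the structures alone lead one to expect about that pairing? The forecaster reasoned that the sulfur would push density along the chain and that the largest lobe of the occupied orbital should sit on C1. It expected the cyano group to draw the largest lobe of the empty orbital of the alkyne onto C5. The forecaster judged that the best overlap should pair C1 with C5 and C4 with C3. It also reasoned that the phenylthio and methyl groups would approach each other at the forming bond of the meta path. The forecaster expected that the ortho path would have the lower barrier. The forecaster guessed a figure for the gap as well.

What follows is electronic energy at ωB97M-V/def2-TZVP on geometries from B3LYP-D3(BJ)/def2-SVP in the gas phase, with each barrier counted from the separated molecules, wherever nothing else is named. On the two barriers, the blind forecast that the ortho path would have the lower barrier holds: the barrier in electronic energy above the separated molecules at ωB97M-V/def2-TZVP//B3LYP-D3(BJ)/def2-SVP in the gas phase on the meta path, 23.5 kcal/mol, is higher than that on the ortho path, 21.6 kcal/mol. The blind forecast of 2.5 kcal/mol for the gap by which the ortho path would lie below the other, both barriers taken in electronic energy above the separated molecules at ωB97M-V/def2-TZVP//B3LYP-D3(BJ)/def2-SVP in the gas phase, came out 0.6 kcal/mol too large, which counts as a hit. Between the two paths, the barrier in electronic energy above the separated molecules at ωB97M-V/def2-TZVP//B3LYP-D3(BJ)/def2-SVP in the gas phase of the meta path lies 1.9 kcal/mol above that of the ortho path. The ortho path is favoured over the meta path, of the paths computed.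

A sceptic still wants to see what the two saddle points look like. Each has the reacting atoms in a ring of six atoms, but are the two new bonds equally far along? Charges are IAO charges and bond orders are Wiberg bond orders in the IAO basis, at B3LYP-D3(BJ)/def2-SVP. The ortho saddle point shows C1-C5 at 2.05 Å and C4-C3 at 2.74 Å at the ortho transition state. C1-C5 is further along than C4-C3 at the ortho transition state. Turning to the meta saddle point, C4-C5 at the meta transition state, 2.40 Å, is longer than C1-C3, 2.22 Å. Where on the way do the two saddle points stand? The transition state is early in both paths.

Do the end carbons of the chain carry different charges on the two paths? At C1, the charge on C1 at the meta transition state, -0.24 e, is more positive than that at the ortho transition state, -0.27 e. At the sulfur-bearing end, the charge on C4 at the ortho transition state, -0.23 e, and that at the meta transition state, -0.25 e, are about the same.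

Could the products themselves set the two paths apart? The reaction energy in electronic energy between the separate, relaxed molecules of the two sides at ωB97M-V/def2-TZVP//B3LYP-D3(BJ)/def2-SVP in the gas phase on the ortho path, -65.7 kcal/mol, and that on the meta path, -65.8 kcal/mol, are about the same.

One question remains: what does the comparison look like at the level used for the geometries? The barrier in electronic energy above the separated molecules at B3LYP-D3(BJ)/def2-SVP in the gas phase on the ortho path, 12.7 kcal/mol, is lower than that on the meta path, 17.3 kcal/mol.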